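`O=[C:1]1[CH:3]=[C:4](Cl)[C@H:6]1Br`

The ring of the reactant holds four carbon atoms, and each of them carries something different. C1 is the carbonyl carbon and bears the oxygen. C3 bears a hydrogen and is joined to C4 by the ring's double bond. C4 bears the chlorine. C6 is the one saturated ring carbon: it bears the bromine and a hydrogen, it is a stereocentre, and it is bonded to both C1 and C4. The reaction as drawn is `O=[C:1]1[CH:3]=[C:4](Cl)[C@H:6]1Br>>O=[C:1]=[CH:3]/[C:4](Cl)=[CH:6]\Br`. On the right of the arrow the ring is gone: an open chain of the same four carbons runs from C1 through C3 and C4 to C6, with the oxygen still on C1, the chlorine still on C4 and the bromine still on C6. Setting the two sides next to each other gives the list of changes. C1-C6 breaks. C1-C3 rises to a double bond, so C1 is doubly bonded to both the oxygen and C3. C4-C6 rises to a double bond. C3-C4 drops to a single bond. The step drawn here, read from left to right, is an electrocyclic ring opening of a cyclobutenone to a vinylketene.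

The forecaster expected the step to release energy, with the ring opened and the ketene formed. That release would pull the transition state toward the reactant side. The forecaster mistook the breaking bond, which is weakened by ring strain, for a strong carbon-carbon single bond, and reasoned that new overlap between C4 and C6 would need substantial twisting of the ring. The forecaster concluded that the transition state should lie in the middle of the path. For the height of the barrier, the forecaster reasoned that the bromine on C6 would lower the cost slightly by stabilizing radical-like character at that carbon. The chlorine on C4 should help a little through conjugation with the new double bond. The barrier should therefore come out somewhat below that of the unsubstituted cyclobutenone. The forecaster judged that the opening would run as a single concerted stage through one transition state, with no intermediate.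

The path itself comes next. Unless something else is named, an energy here is an electronic energy at B3LYP-D3(BJ)/def2-SVP in the gas phase, and a barrier is counted from the minimum at the reactant end of the path. The bond orders are of Wiberg's kind, in the IAO basis. The bond to read along the path is C1-C6, the one that breaks, in its length and in its order. 26% into the stretch of the path in which the bonds change, the electronic energy at B3LYP-D3(BJ)/def2-SVP in the gas phase stands at 20.8 kcal/mol above the minimum at the reactant end of the path; C1-C6 is 1.89 Å long (bond order 0.67).

How high is the saddle point? The climb comes out as a barrier of 28.7 kcal/mol in electronic energy above the minimum at the reactant end of the path at B3LYP-D3(BJ)/def2-SVP in the gas phase. Beside it stands a barrier of 31.9 kcal/mol in electronic energy above the minimum at the reactant end of the path at ωB97M-V/def2-TZVP//B3LYP-D3(BJ)/def2-SVP in the gas phase. For the height of the barrier, the blind forecast of 27.0 kcal/mol for the barrier in electronic energy above the minimum at the reactant end of the path at B3LYP-D3(BJ)/def2-SVP in the gas phase was 1.7 kcal/mol too low, which counts as a hit.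

Where does the transition state lie along the stretch in which the bonds change? The transition state comes at 57% of the stretch of the path in which the bonds change. For the breaking bond, C1-C6 reaches half of its change at 47% of that stretch. As to the position of the saddle point, the blind forecast that the transition state would be central does not hold: judged by how far the bond changes have come, the transition state is late. Now the shape of the path. The forecast that the path would run in one stage holds: along the path the bonds change in one stage.

Beyond the saddle point, the breaking bond is again the one to read. 74% into the stretch of the path in which the bonds change, the electronic energy at B3LYP-D3(BJ)/def2-SVP in the gas phase stands at 26.3 kcal/mol above the minimum at the reactant end of the path; C1-C6 is 2.33 Å long (bond order 0.22). The point at 74% of that stretch is not the path's end: its energy stands 29.2 kcal/mol above the minimum at the product end of the path. The calculation gives a reaction energy in electronic energy between the minima at the two ends of the path at B3LYP-D3(BJ)/def2-SVP in the gas phase that comes to -2.9 kcal/mol.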